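`O=[C:4]=[CH:1]Cl.N#Cc1cccc([CH:2]=[O:7])c1`

Question: what happens when chloroketene meets meta-cyanobenzaldehyde, and how high is the barrier of that step?

In the chloroketene a chlorine and a hydrogen sit on C1, which is doubly bonded to C4, and C4 carries a second double bond, to its own oxygen. In the aldehyde a hydrogen and the benzene ring sit on C2, which is doubly bonded to O7, and the cyano group stands on the ring, meta to the carbon that bears C2. The reaction as drawn is `O=[C:4]=[CH:1]Cl.N#Cc1cccc([CH:2]=[O:7])c1>>N#Cc1cccc([C@@H:2]2[C@@H:1](Cl)[C:4](=O)[O:7]2)c1`.

The answer to the first part comes from reading the product atom by atom. Every atom of both reactants stands in the product, so this is an addition. C1 carries four single bonds, to chlorine, hydrogen, C2 and C4. C2 also carries four single bonds, to hydrogen, the benzene ring, C1 and O7. C4 keeps its own oxygen as a carbonyl group and is bound to C1 and O7. O7 links C2 to C4. The product is a lactone with a four-membered ring of three carbons and one oxygen.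

The drawing also fixes the orientation: C1 joins the aldehyde carbon and C4 joins the aldehyde oxygen. The chlorine therefore ends on the ring carbon next to the carbonyl group, and the benzene ring on the ring carbon next to the ring oxygen. C1 and C2 are stereocentres in the product, each drawn with a defined configuration. The cyano group stays where it stood, and no bond to it or to the chlorine changes.

The second part of the question concerns the height of the barrier. No structure was relaxed in a solvent: each number there rests on single points at the gas-phase geometries and is set against the gas phase; energies are electronic, at B3LYP-D3(BJ)/def2-SVP, the barrier counted from the complex of the two partners; 0.5 kcal/mol or less counts as about the same. For this addition the calculation gives a barrier of 17.4 kcal/mol in the gas phase. Acetonitrile lowers the barrier by 3.9 kcal/mol in the conductor-like model and lowers it by 4.7 kcal/mol in SMD. Toluene lowers the barrier by 1.9 kcal/mol in the conductor-like model and lowers it by 2.2 kcal/mol in SMD. In the conductor-like model the barrier comes out 2.0 kcal/mol lower in acetonitrile than in toluene. By charge is meant the IAO charge. The labelled atoms are C1 and C4 of the chloroketene and C2 and O7 of the aldehyde group, and at them C1-C2 forms, C4-O7 forms, C1-C4 drops to a single bond and C2-O7 drops to a single bond. The labelled atoms bear 0.16 e less charge, whatever its sign, at the transition state than at the reactant end of the path. In every 100 steps computed alike whose labelled atoms bear over 0.10 e less charge, signs aside, at the transition state, acetonitrile in the conductor-like model lowers the barrier in 31, raises it in 33 and leaves it about the same in 36: this step belongs to the 31 with the lower barrier; in SMD acetonitrile lowers this step's barrier.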